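Two groups hang on this ring, a tert-butoxy group and a methyl group, and the reaction as drawn is `CC(C)(C)O[C:9]1=[CH:2][C@H:8](C)[O:7]1>>CC(C)(C)O[C:9](/[CH:2]=[CH:8]/C)=[O:7]`. The starting material is a four-membered ring of one oxygen and three carbons, with one carbon-carbon double bond inside it. The tert-butoxy group stands on C9, and C9 also carries the ring oxygen O7 and the double bond to C2. That puts two oxygens on C9. C2 carries one hydrogen besides its two ring neighbours. C8 carries one hydrogen and the methyl group, and it is bonded to both C2 and O7.

Now the other side of the arrow. The product is an open chain with no ring left: a tert-butyl ester at one end, a methyl group at the other, and a carbon-carbon double bond between them. Going through the atoms, O7-C8 breaks and O7 ends up as the carbonyl oxygen on C9. O7-C9 rises to a double bond. C2-C8 rises to a double bond, and C9-C2 drops to a single bond. Every pair of atoms joined in the product is already joined in the starting material, and the hydrogens, the methyl group and the tert-butoxy group all stay on their carbons. C8 is a stereocentre in the reactant. That stereocentre is gone in the product, where the new double bond is drawn trans, with the methyl group and C9 across from each other.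

What does opening this ring cost?

Energies are electronic, at B3LYP-D3(BJ)/def2-SVP; the barrier is counted from the minimum at the reactant end of the path; each number in a solvent rests on single points at the gas-phase geometries and is set against the gas phase; 0.5 kcal/mol or less counts as about the same. The calculation places on this ring opening a barrier of 17.6 kcal/mol in the gas phase. For acetonitrile, the conductor-like model lowers the barrier by 1.4 kcal/mol; SMD lowers it by 1.2 kcal/mol. For toluene, the conductor-like model lowers the barrier by 0.7 kcal/mol; SMD lowers it by 0.5 kcal/mol: the second counts as about the same as in the gas phase. In the conductor-like model the barrier comes out 0.7 kcal/mol lower in acetonitrile than in toluene. By charge is meant the IAO charge. The labelled atoms are O7, C8, C2 and C9, the atoms of the ring as drawn in the reactant, and at them O7-C8 breaks, O7-C9 and C2-C8 rise to double bonds, and C9-C2 drops to a single bond. Signs aside, the labelled atoms bear 0.17 e more charge at the transition state than at the reactant end of the path. In every 100 steps computed alike whose labelled atoms bear over 0.10 e more charge, signs aside, at the transition state, acetonitrile in the conductor-like model lowers the barrier in 62, raises it in 17 and leaves it about the same in 21: this step belongs to the 62 with the lower barrier; in SMD acetonitrile lowers this step's barrier.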